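Let us put the step on the board: `[cH:4]1[cH:1][cH:8][n:6][n:7][cH:10]1.CC[C:11](C(=O)OC)=[CH2:5]>>CC[C@@:11]1(C(=O)OC)[C@@H:10]2[CH:4]=[CH:1][C@@H:8]([N:6]=[N:7]2)[CH2:5]1`. The forecaster reasoned that the six-membered ring would be electron-poor and would react best with something electron-rich. The step drawn here, read from left to right, is a Diels-Alder reaction of an azine with an alkene. Partner A is `[cH:4]1[cH:1][cH:8][n:6][n:7][cH:10]1`, which bears C1, C4, N6, N7, C8 and C10, and partner B is `[CH2:5]=[C:11](CC)C(=O)OC`, which bears C5 and C11.

Let us read the labels slowly. C8 and C10 are the ring carbons bonded to N6 and N7. C5 is the terminal methylene of the alkene, and C11 carries the ethyl group and the ester group. Two bonds form, C8-C5 and C10-C11. In the product C8 and C10 are linked by three bridges: N6 and N7, C1 and C4, and C5 and C11.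

The forecaster reasoned that the ester group would leave partner B electron-poor as well. The forecaster concluded that the electronic match would be poor and that the barrier should stand above that of a well-matched pair. The forecaster expected the two forming bonds to differ. The forecaster argued that C11 would become a quaternary centre and would be harder to approach, so that C10-C11 should lag. The forecaster reasoned that the larger orbital coefficient should sit at C5 and that C8-C5 should be the shorter of the two. The forecaster argued that the stabilisation given up by the ring should keep the transition state from coming early. The forecaster reasoned that the long second bond should keep it from coming late. The forecaster concluded that the transition state would be central.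

We leave the expectations there and turn to the calculation, one question at a time. We take the two new bonds separately, and we begin at the methylene end. For scale the calculation has a C8-C5 distance of 1.56 Å at the product end of the path, and then a C8-C5 distance of 1.97 Å at the transition state. The forecast of 2.15 Å for C8-C5 came out 0.18 Å too long.

Now we cross to the carbon with the ethyl and ester groups. The other new bond comes in as a C10-C11 distance of 1.58 Å at the product end of the path and a C10-C11 distance of 2.28 Å at the transition state. The forecast of 2.50 Å for C10-C11 came out 0.22 Å too long.

Distances alone leave open how much bonding is present, so we need a second measure on the board: by bond order is meant the Wiberg bond order in the IAO basis, by charge the IAO charge, at B3LYP-D3(BJ)/def2-SVP. The saddle point has a C8-C5 bond order of 0.51 at the transition state and a C10-C11 bond order of 0.33. Elsewhere in the reacting atoms we find an N6-N7 bond order of 1.67, a C4-C1 bond order of 1.62 and a C5-C11 bond order of 1.37. C8-C5 has covered 53% of the way to its product bond order, and C10-C11 has covered 36% of the way to its product bond order. C8-C5 is further along than C10-C11 at the transition state. The two forming bonds have made 45% of their change in bond order on average at the transition state. As to the look of the saddle point, the blind forecast that the transition state would be central holds: the saddle point is central. The path runs in one stage.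

That leaves the energies, and we fix our convention before writing any of them down: energies are given in electronic energy at ωB97M-V/def2-TZVP//B3LYP-D3(BJ)/def2-SVP in the gas phase, unless something else is named, and a barrier is counted from the complex of the two partners. We begin with what each molecule pays to take on its shape at the saddle point. The electronic distortion energy of partner B at B3LYP-D3(BJ)/def2-SVP in the gas phase, 14.5 kcal/mol, is smaller than that of partner A, 27.2 kcal/mol. Against those two costs stands an electronic interaction energy of -21.9 kcal/mol between the two distorted partners at the transition state at B3LYP-D3(BJ)/def2-SVP in the gas phase. The step as a whole comes to a reaction energy of -6.5 kcal/mol in electronic energy between the minima at the two ends of the path at ωB97M-V/def2-TZVP//B3LYP-D3(BJ)/def2-SVP in the gas phase.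

Now for the climb itself: keeping the structures of the saddle point and of the minima on both sides as B3LYP-D3(BJ)/def2-SVP gave them, the barrier in electronic energy above the complex of the two partners in the gas phase is 27.7 kcal/mol at B3LYP-D3(BJ)/def2-SVP, 30.7 kcal/mol at B3LYP/6-31G(d), 22.9 kcal/mol at PBE0-D3(BJ)/def2-SVP, 24.3 kcal/mol at PBE0-D3(BJ)/def2-TZVP and 28.8 kcal/mol at ωB97M-V/def2-TZVP. The blind forecast of 28.0 kcal/mol for the barrier in electronic energy above the complex of the two partners at ωB97M-V/def2-TZVP//B3LYP-D3(BJ)/def2-SVP in the gas phase came out 0.8 kcal/mol too low, which counts as a hit.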